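`C[C@H:2]1[C:9](c2ccccc2F)=[CH:8][CH2:6][S:7]1(=O)=O`

Two bonds have to break, C2-S7 and C6-S7, in the reaction `C[C@H:2]1[C:9](c2ccccc2F)=[CH:8][CH2:6][S:7]1(=O)=O>>C/[CH:2]=[C:9](\c1ccccc1F)[CH:8]=[CH2:6].O=[S:7]=O`.

The step drawn here, read from left to right, is a cheletropic loss of sulfur dioxide from a 3-sulfolene to a diene.

What stands on the left? One molecule, a five-membered ring built from C2, C9, C8, C6 and S7. S7 is the sulfur of the ring, and it bears two oxygen atoms, each joined to it by a double bond. The ring's one carbon-carbon double bond lies between C9 and C8.

What sits at the reacting atoms? C2 bears a methyl group and one hydrogen, and it is drawn as a stereocentre with a defined configuration. C9 bears a phenyl ring with a fluorine atom on the ring carbon next to the point of attachment. C8 has one hydrogen, and C6 has two.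

What stands on the right? Two separate molecules. One is an open-chain diene with the carbon chain C2, C9, C8, C6. The other is sulfur dioxide, in which S7 is bonded to its two oxygen atoms and to no carbon.

What is made in place of the two lost bonds? No new bond joins atoms that were apart on the left. C2-C9 rises to a double bond, C8-C6 rises to a double bond, and C9-C8 drops to a single bond.

What does the diene show at its ends? C6 is a methylene end. Across the new C2-C9 double bond, the methyl group on C2 and the fluorinated phenyl ring on C9 are drawn on the same side.

The two levels differ in how the energy is computed, not in the structures: the geometries are those of B3LYP-D3(BJ)/def2-SVP; a reaction energy is the difference between the separate, relaxed molecules of the two sides; electronic energies in the gas phase are used throughout.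

The reaction energy of this step is 3.0 kcal/mol at B3LYP/def2-SVP, 10.5 kcal/mol at B3LYP-D3(BJ)/def2-SVP: the reaction energy shifts by +7.5 kcal/mol.

Within the class, over 493 counted steps, the same change of level shifts the reaction energy by +7.6 kcal/mol in the median, by +6.3 kcal/mol to +10.1 kcal/mol in eight of ten; this step, one of those counted, lies inside that span.

For a further step of this class, add 7.6 kcal/mol to the value at B3LYP/def2-SVP, and the result estimates that step's reaction energy at B3LYP-D3(BJ)/def2-SVP, give or take 2.5 kcal/mol (how far that span reaches from its median); it is the shift's spread that the margin measures: how near either level comes to the true value is another matter.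

Applied to this step, the rule turns 3.0 kcal/mol into 10.6 kcal/mol (plus 7.6 kcal/mol); the calculation at B3LYP-D3(BJ)/def2-SVP has 10.5 kcal/mol, 0.1 kcal/mol away, inside the margin. B3LYP-D3(BJ)/def2-SVP puts this step's reaction energy too low: on the same geometries ωB97M-V/def2-TZVP gives +18.8 kcal/mol.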